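`Clc1ccc(-[c:7]2nc[cH:2][n:1][n:5]2)cc1.c1csc([C:4]#[CH:6])c1`

Two carbon-carbon bonds to make, C7-C6 and C2-C4, and two ring bonds to break, C7-N5 and N1-C2, are labelled in the reaction as drawn: `Clc1ccc(-[c:7]2nc[cH:2][n:1][n:5]2)cc1.c1csc([C:4]#[CH:6])c1>>Clc1ccc(-[c:7]2nc[cH:2][c:4](-c3cccs3)[cH:6]2)cc1.[N:1]#[N:5]`.

The step drawn here, read from left to right, is a Diels-Alder reaction of a triazine or pyridazine with an alkyne in which dinitrogen leaves in the same kinetic step. From the saddle point the path followed at this level leads down to the aromatic ring and dinitrogen and passes the bicyclic adduct's geometry without stopping at a minimum.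

The diene partner `Clc1ccc(-[c:7]2nc[cH:2][n:1][n:5]2)cc1` is a six-membered ring holding three nitrogen atoms. N1 and N5 are neighbours in that ring, and C7 and C2 stand opposite each other, joined on one side through N5 and N1 and on the other through the third nitrogen and an unlabelled carbon that bears hydrogen. C7 carries a para-chlorophenyl group and C2 carries one hydrogen. The alkyne `[CH:6]#[C:4]c1cccs1` has a terminal carbon, C6, with one hydrogen, and an inner carbon, C4, joined to a thiophene ring through the ring carbon next to sulfur. As drawn, the hydrogen-bearing end of the alkyne meets the aryl-bearing C7, and the thiophene-bearing end meets C2. N5-N1 rises to a triple bond and departs as dinitrogen, `[N:1]#[N:5]`. C6-C4, a triple bond in the alkyne, becomes a bond of the new ring. In `Clc1ccc(-[c:7]2[cH:6][c:4](-c3cccs3)[cH:2]cn2)cc1` that new ring is a pyridine, with C6 and C4 in the places of N5 and N1: C7 bears the chlorophenyl group, C6 and C2 one hydrogen each, and C4 the thiophene ring.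

Geometries from B3LYP-D3(BJ)/def2-SVP; on them electronic energies in the gas phase, barriers from the separated molecules. The barrier of this step: 21.5 kcal/mol at B3LYP-D3(BJ)/def2-SVP; 24.0 kcal/mol at B3LYP-D3(BJ)/def2-TZVP; the move, +2.5 kcal/mol. The class's own record, 296 steps computed alike: a median move of +3.5 kcal/mol, eight of ten from +2.7 kcal/mol to +5.0 kcal/mol: this step lies under the lower end of that span. Take what B3LYP-D3(BJ)/def2-SVP gives for the barrier of a next step computed alike, add the class's median, and the result estimates the B3LYP-D3(BJ)/def2-TZVP barrier within an allowance of 1.5 kcal/mol: in eight of ten cases or more a counted step stayed within the allowance. Before anything is added, this step's two barriers stand 2.5 kcal/mol apart; counting the median in, the sum is 25.0 kcal/mol, the distance 1.0 kcal/mol: within the allowance; that allowance is the span's longer side from the median: a step can lie beyond the end nearer the median and within the allowance. This step is not among the 296 steps counted.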